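`[H]/N=C(/C)[N:7](C)[O:9][CH3:3]`

C3-N7 forms and C3-O9 breaks in this reaction: `[H]/N=C(/C)[N:7](C)[O:9][CH3:3]>>[H]/N=C(/C)[N+:7](C)([O-:9])[CH3:3]`.

A carbon-nitrogen bond forms and a carbon-oxygen bond breaks: this pattern the step shares with the other members of its class, steps that start from one molecule, all from two public data sets, all recomputed at one level.

Of a structure only the changing bonds, and which of them have an atom in common, decide on membership; 10 non-hydrogen atoms is the largest member's size.

What is the reactant? It is one neutral molecule, an amidine. Its amidine carbon bears a methyl group, a double bond to a nitrogen that carries one hydrogen, and a single bond to N7.

What sits at the reacting atoms? N7 bears the amidine carbon, a methyl group and O9, and it has no formal charge. O9 has two neighbours, N7 and C3, and these two atoms O9 and C3 make up a methoxy group on N7. C3 is a methyl carbon with three hydrogens, and O9 is its one neighbour among the non-hydrogen atoms.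

What is new in the product, an isomer of the reactant? C3 is now the second methyl group on N7, and N7 has four neighbours and bears a formal positive charge. O9 has N7 as its one neighbour and bears a formal negative charge.

Both barriers count from the minimum at the reactant end of the path, at B3LYP-D3(BJ)/def2-SVP in the gas phase, with geometries and harmonic frequencies of that level; in this class one molecule passes through the saddle point.

A barrier with zero-point energy is the electronic barrier plus the change in the energy that vibrations retain at absolute zero.

In electronic energy the barrier is 77.5 kcal/mol, with zero-point energy 75.3 kcal/mol: this step's correction comes to -2.2 kcal/mol.

Over 111 counted steps of the class: a median correction of -1.9 kcal/mol, -2.2 kcal/mol to -1.4 kcal/mol for four in five; this step's correction lies at the lower end of that range.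

With 1.9 kcal/mol taken off, the electronic barrier met the barrier with zero-point energy within 0.5 kcal/mol in at least four of five counted steps; the same serves for a further step of the class.

Applied here the rule yields 75.6 kcal/mol, the calculation 75.3 kcal/mol; that leaves 0.3 kcal/mol, which is inside the margin.

How often such an estimate holds was counted on some computed cases of the class; for further cases it may hold less often.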